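Question: how does the allyl group of `C=CCOC#N` pass from oxygen to nitrogen to give `C=CCN=C=O`, and where along the path do the bonds change?

Start with what the drawn structures show. In the labelled reactant `[CH2:1]=[CH:7][CH2:2][O:6][C:8]#[N:4]`, the methylene carbon C2 carries the oxygen O6 on one side and the alkene carbon C7 on the other. C7 is doubly bonded to the terminal methylene C1. O6 is bonded to the cyanate carbon C8, and C8 holds a triple bond to the terminal nitrogen N4. In the product `[CH2:1]([CH:7]=[CH2:2])[N:4]=[C:8]=[O:6]` the nitrogen sits on C1, and the oxygen is the free end of the chain. N4-C1 forms. O6-C2 breaks. C2-C7 and O6-C8 rise to double bonds, C7-C1 drops to a single bond, and C8-N4 drops from a triple to a double bond. The atoms C1, C7, C2, O6, C8 and N4 close a ring of six atoms at the transition state.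

What would one expect from the structures alone? The forecaster reasoned that no group in the molecule would support a free allyl cation or a free cyanate anion in the gas phase. It reasoned that bond making and bond breaking could pay for each other in the cyclic arrangement, so the path should run through a single transition state. The forecaster judged the isocyanate to be the more stable isomer, and it expected such a downhill step to push the transition state toward the reactant side. The forecaster pictured the oxygen-carbon bond as already stretched there while the nitrogen-carbon contact would still be long, so the breaking bond should come first. The forecaster thought the shift should be a facile one, and it guessed the barrier on that ground.

Now follow the path from the reactant end. Two conventions are needed: unless something else is named, an energy here is an electronic energy at B3LYP-D3(BJ)/def2-SVP in the gas phase, and a barrier is counted from the minimum at the reactant end of the path, and the bond orders are of Wiberg's kind, in the IAO basis. The place to look is the pair of sigma bonds at the two ends of the allyl unit. By the calculation, 2% into the stretch of the path in which the bonds change, the electronic energy at B3LYP-D3(BJ)/def2-SVP in the gas phase stands at 7.2 kcal/mol above the minimum at the reactant end of the path; N4-C1 is 2.73 Å long (bond order 0.03), O6-C2 is 1.55 Å long (0.77).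

How many stages does the path have? On this, the blind forecast that the path would run in one stage holds: the path runs in one stage. Where does the top of the path lie? The calculation says that the transition state comes at 33% of the stretch of the path in which the bonds change. On the position, the blind forecast that the transition state would be early holds: judged by how far the bond changes have come, the transition state is early.

Next comes the sequence of the two sigma bonds. According to the calculation, O6-C2 is half changed at 29% of the stretch of the path in which the bonds change, and N4-C1 is half changed at 60% of that stretch. On the sequence, the blind forecast that O6-C2 would change before N4-C1 along the path holds: along the path O6-C2 changes before N4-C1.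

How high is the top? The calculation gives a barrier of 15.6 kcal/mol in electronic energy above the minimum at the reactant end of the path at B3LYP-D3(BJ)/def2-SVP in the gas phase. On the same geometries, the second level gives a barrier of 19.5 kcal/mol in electronic energy above the minimum at the reactant end of the path at ωB97M-V/def2-TZVP//B3LYP-D3(BJ)/def2-SVP in the gas phase. As for the height, the blind forecast of 22.0 kcal/mol for the barrier in electronic energy above the minimum at the reactant end of the path at B3LYP-D3(BJ)/def2-SVP in the gas phase came out 6.4 kcal/mol too high.

What remains is the product end, where the nitrogen should be looked for at C1 and the oxygen away from C2. There the calculation shows that 99% into the stretch of the path in which the bonds change, the electronic energy at B3LYP-D3(BJ)/def2-SVP in the gas phase stands at -16.5 kcal/mol above the minimum at the reactant end of the path; N4-C1 is 1.52 Å long (bond order 0.89), O6-C2 is 2.72 Å long (0.01).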